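What happens, bond by bond, in the step `O=[C:4]=[C:2](F)F.CC(C)(Cl)[C:9]#[CH:1]>>CC(C)(Cl)[C:9]1=[CH:1][C:4](=O)[C:2]1(F)F`, and how high is its barrier?

On the left, C2 bears two fluorine atoms and C4 bears the oxygen atom through a double bond, and a double bond joins C2 to C4. In the other molecule, a triple bond joins C1 to C9. C1 bears a hydrogen atom, and C9 bears a carbon that carries a chlorine atom and two methyl groups. Partner A is `O=[C:4]=[C:2](F)F`, which bears C2 and C4, and partner B is `[CH:1]#[C:9]C(C)(C)Cl`, which bears C1 and C9.

As drawn, from left to right, this step is a [2+2] cycloaddition of a ketene with an alkyne to a cyclobutenone.

Two bonds form: C2-C9 and C4-C1. The double bond C2-C4 drops to a single bond, and the triple bond C1-C9 ends as the double bond of the product. The product carries a four-membered ring. This leaves several questions open. Do the two new bonds grow in step, or does one of them run ahead? Which partner gives electrons to the other? What does it cost to bend each partner into shape?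

The charges are IAO charges and the bond orders are of Wiberg's kind, in the IAO basis, at B3LYP-D3(BJ)/def2-SVP. The optimised saddle point has a single imaginary frequency of 331i cm-1 and shows lengths of 2.81 Å for C2-C9 and 1.98 Å for C4-C1 at the transition state. The path ends with C2-C9 measuring 1.53 Å at the product end of the path and C4-C1 measuring 1.49 Å.

How far has each new bond come? The transition state has a bond order of 0.07 for C2-C9 at the transition state and a bond order of 0.34 for C4-C1. C2-C9 has made 8% of its change in bond order, and C4-C1 has made 32% of its change in bond order. Along the path C2-C9 lags behind C4-C1. Which bond carries the motion across the saddle point? Of the stretching of the two forming bonds in the imaginary mode, C4-C1 makes up 96%.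

And the two bonds that were there from the start? The same structure has a bond order of 1.47 for C2-C4 at the transition state and a bond order of 2.48 for C1-C9.

Where does this structure lie between the two ends of the path? On average the two forming bonds stand at 20% of their change in bond order, and the saddle point is early. The path runs in two stages through a single transition state, with no minimum between them.

Now the flow of electrons. Partner B has given up 0.21 e of charge at the transition state, and partner A has taken up 0.21 e of charge at the transition state. The two orbital pairings belong to the same question: the gap from the HOMO of partner A to the LUMO of partner B at B3LYP-D3(BJ)/def2-SVP, 6.3 eV, is larger than the gap from the HOMO of partner B to the LUMO of partner A at B3LYP-D3(BJ)/def2-SVP, 4.8 eV.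

Next comes the cost of bending the partners. The level is ωB97M-V/def2-TZVP//B3LYP-D3(BJ)/def2-SVP in the gas phase, the energies are given in free energy (low modes after Grimme, 1 atm) and a barrier is counted from the complex of the two partners, unless something else is named. The electronic distortion energy of partner A at B3LYP-D3(BJ)/def2-SVP in the gas phase, 13.8 kcal/mol, is larger than that of partner B, 2.7 kcal/mol. Set against this cost, the calculation finds an electronic interaction energy of -15.0 kcal/mol between the two distorted partners at the transition state at B3LYP-D3(BJ)/def2-SVP in the gas phase.

How high is the step, then? The climb comes out as an 11.4 kcal/mol barrier above the complex of the two partners, in free energy (low modes after Grimme, 1 atm) at ωB97M-V/def2-TZVP//B3LYP-D3(BJ)/def2-SVP in the gas phase.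

Where does the step end? The cyclic product lies at the close of the path, with a reaction energy of -66.2 kcal/mol between the minima at the two ends of the path, in free energy (low modes after Grimme, 1 atm) at ωB97M-V/def2-TZVP//B3LYP-D3(BJ)/def2-SVP in the gas phase.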